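`Clc1ccc(/[CH:8]=[S+:2]/[O-:6])cc1.CS[C:9]#[CH:4]`

I have two bonds to make: C8-C9 and O6-C4. No bond has to break outright. That is my task in the reaction as drawn: `Clc1ccc(/[CH:8]=[S+:2]/[O-:6])cc1.CS[C:9]#[CH:4]>>CS[C:9]1=[CH:4][O:6][S:2][C@H:8]1c1ccc(Cl)cc1`. As drawn, from left to right, this step is a 1,3-dipolar cycloaddition of a sulfine (a thiocarbonyl oxide) to an alkyne.

Now I read the left side. In the first partner, S2 stands between C8 and O6, with a formal plus charge on S2 and a formal minus charge on O6. C8-S2 is double there. C8 carries a hydrogen and the chlorophenyl ring. In the second partner, C9 and C4 are joined by a triple bond. C9 carries the methylthio group, and C4 carries a hydrogen.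

Now the right side. C8-S2 drops to a single bond. C9-C4 is a double bond there. C8 is joined to C9, and O6 is joined to C4, so the ring closes through S2. That ring has five members. S2 and O6 carry no formal charge as drawn. C8 now holds four different groups: hydrogen, S2, C9 and the chlorophenyl ring.

I have the map of the bonds. I take the path from the reactant end. Energies come next, and energies are given in electronic energy at B3LYP-D3(BJ)/def2-SVP in the gas phase, unless something else is named, and a barrier is counted from the complex of the two partners. For the bonds, the bond orders are of Wiberg's kind, in the IAO basis and the charges are IAO charges. I look at C8-C9 and O6-C4. At 4% of the stretch of the path in which the bonds change the electronic energy at B3LYP-D3(BJ)/def2-SVP in the gas phase is 8.0 kcal/mol above the complex of the two partners, with C8-C9 at 2.68 Å (bond order 0.06), O6-C4 at 2.43 Å (0.08).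

How high is the top of the climb? The calculation puts the climb at a 15.1 kcal/mol barrier in electronic energy above the complex of the two partners at B3LYP-D3(BJ)/def2-SVP in the gas phase. Beside it stands a 22.0 kcal/mol barrier in electronic energy above the complex of the two partners at ωB97M-V/def2-TZVP//B3LYP-D3(BJ)/def2-SVP in the gas phase.

Where does the transition state lie? The transition state lies at 38% of the stretch of the path in which the bonds change, and judged by how far the bond changes have come, the transition state is early.

Do C8-C9 and O6-C4 change together or one after the other? At the transition state, O6-C4 and C8-C9 are about equally far along. C8-C9 is half changed at 54% of the stretch of the path in which the bonds change, and O6-C4 is half changed at 51% of that stretch.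

Does the path have one stage or more? The path has a single stage.

I look at C8-C9 and O6-C4 once more. At 75% of the stretch of the path in which the bonds change the electronic energy at B3LYP-D3(BJ)/def2-SVP in the gas phase is 12.3 kcal/mol below the complex of the two partners, with C8-C9 at 1.94 Å (bond order 0.76), O6-C4 at 1.58 Å (0.88). The point at 75% of that stretch is not the path's end: its energy stands 40.6 kcal/mol above the minimum at the product end of the path. The calculation finds a -52.9 kcal/mol reaction energy in electronic energy between the minima at the two ends of the path at B3LYP-D3(BJ)/def2-SVP in the gas phase. A basis as small as def2-SVP describes oxidised sulfur poorly. On the same geometries the more reliable ωB97M-V/def2-TZVP gives this step a reaction energy of -45.9 kcal/mol.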